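Where between reactant and product does the transition state of this step lie? The drawing sets out everything the question starts from: `N#Cc1cccc(/[CH:10]=[CH:7]/[CH:2]=[CH:3]\[CH:1]=[CH:6]/[CH:4]=[CH2:9])c1>>N#Cc1cccc([C@H:10]2[CH2:9]\[CH:4]=[CH:6]/[CH:1]=[CH:3]\[CH:2]=[CH:7]/2)c1`.

On the left stands an open chain of eight carbon atoms. C7-C10, C3-C2, C6-C1 and C9-C4 are drawn double, and C2-C7, C1-C3 and C4-C6 are drawn single. One terminus, C9, is a bare methylene end. The other terminus, C10, carries a phenyl ring with a cyano group meta to the chain. On the right, the chain has become a ring of eight carbon atoms, and the aryl group stands on a stereocentre of that ring. One bond is new: C9-C10 forms, and no bond breaks outright. In the same step, C9-C4, C6-C1, C3-C2 and C7-C10 drop to a single bond, while C4-C6, C1-C3 and C2-C7 rise to a double bond. As drawn, from left to right, this step is an 8 pi electrocyclic ring closure of an octatetraene. The overall barrier would be counted from the lowest conformer of the tetraene; the reactant end of the computed path is a coiled form of the chain that lies above that conformer, so a height counted from that end is smaller and is not the overall barrier of the reaction.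

Several points stay open in this drawing. How long is the new bond at the saddle point, and how much bonding does it carry there? Where do the bonds along the chain stand at that moment? Does charge pass between the bare terminus and the aryl-bearing one? Charges are IAO charges and bond orders are Wiberg bond orders in the IAO basis, at B3LYP-D3(BJ)/def2-SVP.

The optimised structure has C9-C10 at 2.27 Å at the transition state, set against C9-C10 at 1.54 Å at the product end of the path. The saddle point carries a bond order of 0.33 for C9-C10 at the transition state. C9-C10 has covered 30% of the way to its product bond order.

What of the bonds along the chain? Among those drawn single on the left, the saddle point has a bond order of 1.38 for C4-C6, a bond order of 1.39 for C1-C3 and a bond order of 1.41 for C2-C7. Toward the methylene end lie a bond order of 1.50 for C9-C4 and a bond order of 1.45 for C6-C1. Toward the aryl-bearing end lie a bond order of 1.44 for C3-C2 and a bond order of 1.41 for C7-C10.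

And the two termini? The calculation places C9 with a charge of -0.25 e at the reactant end of the path beside C10 with a charge of -0.11 e. The same two atoms then appear as C9 with a charge of -0.24 e at the transition state and C10 with a charge of -0.11 e.

This is an early transition state.

Energies come next. The level is ωB97M-V/def2-TZVP//B3LYP-D3(BJ)/def2-SVP in the gas phase, the energies are given in free energy (harmonic, 1 atm) and a barrier is counted from the minimum at the reactant end of the path, unless something else is named. How high is the climb to this saddle point? The calculation gives a barrier that comes to 7.2 kcal/mol in free energy (harmonic, 1 atm) above the minimum at the reactant end of the path at ωB97M-V/def2-TZVP//B3LYP-D3(BJ)/def2-SVP in the gas phase.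

Does a continuum medium move that height? At B3LYP-D3(BJ)/def2-SVP, in electronic energy, the SMD (solvation model based on density) continuum model of acetonitrile in place of the gas phase raises the barrier, counted from the reactant at its lowest located minimum, by 1.2 kcal/mol. At B3LYP-D3(BJ)/def2-SVP, in electronic energy, the SMD (solvation model based on density) continuum model of toluene in place of the gas phase moves the barrier, counted from the reactant at its lowest located minimum, by 0.6 kcal/mol: the two values count as about the same.

Where does the step end, once the ring has closed? The path ends with a -18.4 kcal/mol reaction energy in free energy (harmonic, 1 atm) between the minima at the two ends of the path at ωB97M-V/def2-TZVP//B3LYP-D3(BJ)/def2-SVP in the gas phase.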